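Notes for later, on one step. Start at the reactant end of the path, where every bond is still as drawn. The two partners are `C[C:9](Br)=[CH2:6]` and `C[C:4](=[O:7])[O:8][OH:10]`. One is an alkene: C9 and C6 share the double bond, C6 is a methylene end with two hydrogens, and C9 carries a methyl group and a bromine atom. The other is peracetic acid: C4 carries a methyl group, has O7 as its carbonyl oxygen and is singly bonded to O8; O8 is joined to O10, and O10 holds H10. At the other end of the path stand `C[C@:9]1(Br)[CH2:6][O:10]1` and `C[C:4]([OH:7])=[O:8]`. The step drawn here, read from left to right, is an epoxidation of an alkene by a peracid (the Prilezhaev reaction).

Now the bookkeeping, atom by atom. O10 starts on the peracid and ends on the alkene carbons: C6-O10 forms and C9-O10 forms. C6-C9 drops to a single bond. The drawn epoxide is a three-membered ring. O10-O8 breaks, which takes O10 off the peracid. O10-H10 breaks as well, and H10 goes to the old carbonyl oxygen: H10-O7 forms. Inside the acid fragment, C4-O7 drops to a single bond and O8-C4 rises to a double bond. O7 is therefore the hydroxyl oxygen of the acetic acid on the right, and O8 its carbonyl oxygen. The count for the whole step: three bonds form, two break, and three change order. All of this is drawn as one step, with no intermediate between the two ends.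

What sits at the reacting atoms, as drawn: the two alkene carbons differ. C9 has no hydrogen and bears the bromine atom and the methyl group, and it keeps both in the product, where it is a ring carbon with a defined configuration. C6 bears only its two hydrogens, on the reactant side and the product side alike. On the peracid, C4 keeps its methyl group, and O10 has H10 as its only substituent besides O8.

Energies are electronic, at B3LYP-D3(BJ)/def2-SVP in the gas phase, counted from the complex of the two partners; how far a bond has come means the share made of its change in Wiberg bond order between the path's two ends. 22.0 kcal/mol is the barrier, -54.6 kcal/mol the reaction energy. At the saddle point C6-O10 measures 1.88 Å (bond order 0.43), C9-O10 measures 2.26 Å (bond order 0.22), H10-O7 measures 1.61 Å (bond order 0.16), O10-H10 measures 1.02 Å (bond order 0.70) and O10-O8 measures 1.86 Å (bond order 0.48). 29%: so far, on the mean, the several forming and breaking bonds have come at the saddle point; over 120 steps of the class, computed alike, the median is 28%, and the middle eight tenths run from 23% to 32%: this step lies inside that span. These steps split at their median reaction energy, -52.6 kcal/mol: the more downhill half has its saddle points at a median of 27%, the other half at 29%: in this class the bonds have come less far at the saddle points of the more downhill steps; this step is of the more downhill half. Three classes computed alike, in the order of their median reaction energies, each with that median and with the median of how far the bonds have come at its saddle points: this step's class, 120 steps: -52.6 kcal/mol, 28%; a Wolff rearrangement, 90 steps: -23.2 kcal/mol, 40%; an azide-tetrazole ring closure, 382 steps: +0.9 kcal/mol, 36%. Eight of ten or more of the steps of this step's class keep within 5 points of its median; allow for as much on a next step of the class; less far the more downhill that next step is. At the more reliable ωB97M-V/def2-TZVP the median reaction energy for the Wolff rearrangement would be about -33 kcal/mol in place of -23.2 kcal/mol. At ωB97M-V/def2-TZVP the median reaction energy for the azide-tetrazole ring closure would be about -5 kcal/mol in place of +0.9 kcal/mol, so over half of the steps counted for it are downhill, not uphill.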